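`[H]/N=C1\[C-:3](C)[C@@H:7](O)[N+:5]1=[O:2]`

How high is the barrier of this ring opening, and what margin do I keep for a further step of its kind?

Start with the drawing, where a methyl group sits on C3, a hydroxyl group and one hydrogen on C7, and a doubly bonded oxygen, O2, on N5: `[H]/N=C1\[C-:3](C)[C@@H:7](O)[N+:5]1=[O:2]>>[H]/N=C(\[C:3](C)=[CH:7]/O)[N:5]=[O:2]`. The bonds that change in this step: a carbon-nitrogen bond breaks and a carbon-carbon single bond becomes a double bond; the members of its class, steps that start from one molecule, drawn from a public data set and recomputed here, share this pattern. Membership goes by the changing bonds and by which of them share an atom, not by what else the molecule bears; the largest member has 10 non-hydrogen atoms.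

The reactant is one neutral molecule built on a four-membered ring of C3, C7, N5 and an unlabelled carbon. That unlabelled carbon lies between C3 and N5 and carries an exocyclic imine group, a double bond to a nitrogen that bears one hydrogen. C3 carries the formal negative charge and N5 the formal positive charge, and both are bonded to C7. C7 is the one stereocentre of the ring. In the step, C7-N5 breaks and the ring opens. C3-C7 rises to a double bond. The product is an open chain with no formal charges. C3 and C7 are now the two carbons of an enol, and N5, bonded only to O2 and the imine carbon, is the nitrogen of a nitroso group.

One level throughout, B3LYP-D3(BJ)/def2-SVP, gas phase, geometries and harmonic frequencies included; in this class one molecule passes through the saddle point; each barrier is taken from the minimum at the reactant end of the path. To the electronic barrier is added the change in zero-point energy, the energy that a molecule's vibrations keep even at absolute zero. -1.1 kcal/mol: that is the correction of this step, whose barrier is 9.6 kcal/mol in electronic energy and 8.5 kcal/mol with zero-point energy. 74 steps of the class are counted: their median correction is -1.1 kcal/mol, and four of five run from -1.4 kcal/mol to -0.7 kcal/mol; this step's correction lies inside that range. A margin of 0.4 kcal/mol around the electronic barrier less 1.1 kcal/mol took in at least four in five of these steps: keep it for a further step. 9.6 kcal/mol less 1.1 kcal/mol leaves 8.5 kcal/mol; computed: 8.5 kcal/mol; the gap, 0.0 kcal/mol, lies inside the margin.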